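`C[O:7][C@@H:9](C)/[N:3]=[C:5](/C)N`

In the reactant as drawn, C9 carries a hydrogen, a methyl group and the methoxy oxygen O7, and a single bond joins it to N3. N3 is doubly bonded to C5, which bears a methyl group and an amino group. The step is `C[O:7][C@@H:9](C)/[N:3]=[C:5](/C)N>>C[O:7][C@@:5](C)(N)/[N:3]=[CH:9]/C`. In the product the methoxy oxygen is bonded to C5, while C9 keeps its hydrogen and its methyl group. Between the two sides, C5-O7 forms, C9-O7 breaks, C5-N3 drops to a single bond and C9-N3 rises to a double bond. The methoxy group has thus crossed from one end of the chain C9, N3, C5 to the other. C9 has four different groups on it in the reactant, and C5 has four different groups on it in the product.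

The structures of the saddle point and of the minima on both sides were optimised at B3LYP-D3(BJ)/def2-SVP; every other level is a single point on those structures. At the saddle point the reacting atoms O7, C9, N3 and C5 form a ring of four atoms. How high is the barrier for this shift of the methoxy group, and how far does the number differ from level to level? What separates the two ends of the path?

For what comes next, energies are given in electronic energy at B3LYP-D3(BJ)/def2-SVP in the gas phase, unless something else is named, and a barrier is counted from the minimum at the reactant end of the path. Within the series of single points, going from B3LYP-D3(BJ)/def2-SVP to B3LYP/def2-SVP//B3LYP-D3(BJ)/def2-SVP, in electronic energy in the gas phase, moves the barrier, counted from the minimum at the reactant end of the path, by 0.9 kcal/mol, which counts as about the same. Next in the series, going from B3LYP-D3(BJ)/def2-SVP to M06-2X/def2-TZVP//B3LYP-D3(BJ)/def2-SVP, in electronic energy in the gas phase, raises the barrier, counted from the minimum at the reactant end of the path, by 7.3 kcal/mol. Closing the series, going from B3LYP-D3(BJ)/def2-SVP to ωB97M-V/def2-TZVP//B3LYP-D3(BJ)/def2-SVP, in electronic energy in the gas phase, raises the barrier, counted from the minimum at the reactant end of the path, by 3.1 kcal/mol. For the barriers themselves, keeping the structures of the saddle point and of the minima on both sides as B3LYP-D3(BJ)/def2-SVP gave them, the barrier in electronic energy above the minimum at the reactant end of the path in the gas phase is 56.6 kcal/mol at B3LYP-D3(BJ)/def2-SVP, 57.5 kcal/mol at B3LYP/def2-SVP, 63.9 kcal/mol at M06-2X/def2-TZVP and 59.7 kcal/mol at ωB97M-V/def2-TZVP.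

The remaining question concerns the two ends of the path, with the methoxy group on C9 at one end and on C5 at the other. The step comes with a reaction energy of 11.7 kcal/mol in electronic energy between the minima at the two ends of the path at B3LYP-D3(BJ)/def2-SVP in the gas phase. The first single point in the series yields a reaction energy of 11.6 kcal/mol in electronic energy between the minima at the two ends of the path at B3LYP/def2-SVP//B3LYP-D3(BJ)/def2-SVP in the gas phase. The other two single points yield a reaction energy of 10.3 kcal/mol in electronic energy between the minima at the two ends of the path at M06-2X/def2-TZVP//B3LYP-D3(BJ)/def2-SVP in the gas phase and a reaction energy of 9.8 kcal/mol in electronic energy between the minima at the two ends of the path at ωB97M-V/def2-TZVP//B3LYP-D3(BJ)/def2-SVP in the gas phase.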